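`CCOC(=O)[C:3]1=[CH:8][C:7](=O)[C@@H:2]1[Si](C)(C)C`

The reactant holds a four-membered ring with one double bond and one carbonyl group. C2 is the saturated ring carbon: it bears the trimethylsilyl group and one hydrogen, and it is joined to C3 and C7. C3 bears the ethyl ester group and is doubly bonded to C8, which carries one hydrogen. C7 is the carbonyl carbon, joined to C8 and C2. The step as drawn is `CCOC(=O)[C:3]1=[CH:8][C:7](=O)[C@@H:2]1[Si](C)(C)C>>CCOC(=O)/[C:3]([CH:8]=[C:7]=O)=[CH:2]\[Si](C)(C)C`. As drawn, from left to right, this step is an electrocyclic ring opening of a cyclobutenone to a vinylketene.

C7-C2 breaks. The trimethylsilyl group sits on one end of this bond, and the ester group sits on C3, the neighbour of C2. C7-C8 rises to a double bond, and C7 then stands doubly bonded to both C8 and its oxygen. C3-C2 rises to a double bond, and C8-C3 drops to a single bond.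

From these structures one would expect the ring to twist as C7-C2 stretches. The forecaster reasoned that the carbonyl carbon would pass through a partly rehybridized geometry on the way to the ketene. The forecaster thought that the ester group on C3 should stabilize the transition state somewhat. The forecaster argued that the silyl group on C2 should rotate outward and lower the barrier. The forecaster concluded that these substituents should bring the barrier down a little. The forecaster reasoned that the product should lie below the reactant, so the transition state should lie early, with C7-C2 only moderately stretched. The forecaster pictured one concerted motion, so the path should run in one stage through a single transition state.

On the path itself, energies are given in electronic energy at B3LYP-D3(BJ)/def2-SVP in the gas phase, unless something else is named, and a barrier is counted from the minimum at the reactant end of the path. Likewise, by bond order is meant the Wiberg bond order in the IAO basis, by charge the IAO charge. The bond to look at is C7-C2. At 24% of the stretch of the path in which the bonds change the electronic energy at B3LYP-D3(BJ)/def2-SVP in the gas phase is 15.2 kcal/mol above the minimum at the reactant end of the path, with C7-C2 at 1.81 Å (bond order 0.78). Where does the transition state lie? The transition state lies at 55% of the stretch of the path in which the bonds change. The blind forecast that the transition state would be early does not hold: judged by how far the bond change has come at the transition state, 55% (under 40% early, over 60% late), the transition state is central; the per cent of the stretch says where it lies on the way, which is another measure.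

How high is the climb to that saddle point? The climb comes out as a 27.5 kcal/mol barrier in electronic energy above the minimum at the reactant end of the path at ωB97M-V/def2-TZVP//B3LYP-D3(BJ)/def2-SVP in the gas phase. Beside it stands a 24.2 kcal/mol barrier in electronic energy above the minimum at the reactant end of the path at B3LYP-D3(BJ)/def2-SVP in the gas phase. The blind forecast of 27.0 kcal/mol for the barrier in electronic energy above the minimum at the reactant end of the path at B3LYP-D3(BJ)/def2-SVP in the gas phase came out 2.8 kcal/mol too high. As for the shape of the path, the blind forecast that the path would run in one stage holds: the path has a single stage.

Beyond the saddle point, C7 and C2 are the atoms to look at once more. At 76% of the stretch of the path in which the bonds change the electronic energy at B3LYP-D3(BJ)/def2-SVP in the gas phase is 19.7 kcal/mol above the minimum at the reactant end of the path, with C7-C2 at 2.28 Å (bond order 0.22). The point at 76% of that stretch is not the path's end: its energy stands 24.2 kcal/mol above the minimum at the product end of the path. The calculation gives a reaction energy of -4.5 kcal/mol in electronic energy between the minima at the two ends of the path at B3LYP-D3(BJ)/def2-SVP in the gas phase.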